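Let me walk you through this one. Here is the step as drawn: `COC(=O)O[C:5]1=[C:4](C)[CH2:2][S@@:7](=O)[O:1][CH2:3]1>>COC(=O)O[C:5]([C:4](C)=[CH2:2])=[CH2:3].O=[S:7]=[O:1]`. Start with the ring on the left and with what sits on its reacting atoms. Six atoms close it: C5, C4, C2, S7, O1 and C3. What hangs on them? C5 carries the oxygen of the methyl carbonate group. C4, joined to C5 by the ring's double bond, carries a methyl group. C2 and C3 are both methylene carbons: C2 is bonded to the sulfur S7, and C3 to the ring oxygen O1. S7 also carries one oxygen outside the ring.

What must change on the way to the right-hand side? Two bonds break, C2-S7 and C3-O1. C2-C4 and C5-C3 each rise to a double bond, C4-C5 drops to a single bond, and O1-S7 rises to a double bond.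

The step drawn here, read from left to right, is a retro-hetero-Diels-Alder loss of sulfur dioxide from a sultine to a diene.

Where was the geometry found? The saddle point and the minima on both sides were optimised at B3LYP-D3(BJ)/def2-SVP, and every other level you meet here is a single point on those geometries. That leaves you two open questions. How high is this barrier, and how far does its number differ from one level to another? Fix the convention now: the setting, unless another is named: electronic energy, B3LYP-D3(BJ)/def2-SVP, the gas phase, with a barrier measured from the reactant at its lowest located minimum.

Take the shifts before the barriers themselves. Begin with the level that keeps the same basis set: from B3LYP-D3(BJ)/def2-SVP to B3LYP/def2-SVP//B3LYP-D3(BJ)/def2-SVP the barrier, counted from the reactant at its lowest located minimum, moves by 0.1 kcal/mol: the two values count as about the same; both barriers are in electronic energy in the gas phase. Now change the basis set alone: from B3LYP-D3(BJ)/def2-SVP to B3LYP-D3(BJ)/def2-TZVP//B3LYP-D3(BJ)/def2-SVP the barrier, counted from the reactant at its lowest located minimum, falls by 4.6 kcal/mol; both barriers are in electronic energy in the gas phase. Next comes a change of both functional and basis set: from B3LYP-D3(BJ)/def2-SVP to ωB97M-V/def2-TZVP//B3LYP-D3(BJ)/def2-SVP the barrier, counted from the reactant at its lowest located minimum, rises by 5.2 kcal/mol; both barriers are in electronic energy in the gas phase. The remaining level keeps the basis set of the geometry's own level and changes the functional: from B3LYP-D3(BJ)/def2-SVP to ωB97X-D/def2-SVP//B3LYP-D3(BJ)/def2-SVP the barrier, counted from the reactant at its lowest located minimum, rises by 8.6 kcal/mol; both barriers are in electronic energy in the gas phase.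

How high, then, does the saddle point stand at each level? Keeping the structures of the saddle point and of the minima on both sides as B3LYP-D3(BJ)/def2-SVP gave them, the barrier in electronic energy above the reactant at its lowest located minimum in the gas phase is 21.2 kcal/mol at B3LYP-D3(BJ)/def2-SVP, 21.3 kcal/mol at B3LYP/def2-SVP, 16.6 kcal/mol at B3LYP-D3(BJ)/def2-TZVP, 26.4 kcal/mol at ωB97M-V/def2-TZVP and 29.8 kcal/mol at ωB97X-D/def2-SVP.

Now the reaction energies, in the same order of levels. Start from the geometry's own level, which returns a reaction energy that comes to 15.2 kcal/mol in electronic energy between the separate, relaxed molecules of the two sides at B3LYP-D3(BJ)/def2-SVP in the gas phase. Next stands a reaction energy that comes to 8.7 kcal/mol in electronic energy between the separate, relaxed molecules of the two sides at B3LYP/def2-SVP//B3LYP-D3(BJ)/def2-SVP in the gas phase. After that you meet a reaction energy that comes to 5.5 kcal/mol in electronic energy between the separate, relaxed molecules of the two sides at B3LYP-D3(BJ)/def2-TZVP//B3LYP-D3(BJ)/def2-SVP in the gas phase. Then comes a reaction energy that comes to 9.7 kcal/mol in electronic energy between the separate, relaxed molecules of the two sides at ωB97M-V/def2-TZVP//B3LYP-D3(BJ)/def2-SVP in the gas phase. The remaining value is a reaction energy that comes to 17.2 kcal/mol in electronic energy between the separate, relaxed molecules of the two sides at ωB97X-D/def2-SVP//B3LYP-D3(BJ)/def2-SVP in the gas phase.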